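`C/[N+:2]([CH2-:3])=[CH:7]/C#N.C[C:5](C#N)=[CH2:4]`

The bonds at issue, C7-C5 and C3-C4, are read from the reaction as drawn, `C/[N+:2]([CH2-:3])=[CH:7]/C#N.C[C:5](C#N)=[CH2:4]>>C[N:2]1[CH2:3][CH2:4][C@:5](C)(C#N)[C@@H:7]1C#N`. The step drawn here, read from left to right, is a 1,3-dipolar cycloaddition of an azomethine ylide to an alkene. The ylide `[CH2-:3]/[N+:2](C)=[CH:7]\C#N` has a chain of three atoms, C3, N2 and C7. N2 carries a formal positive charge and a methyl group and is double-bonded to C7. C3 is a methylene end with a formal negative charge, and C7 bears one hydrogen and a cyano group. The alkene `[CH2:4]=[C:5](C)C#N` has its double bond between C5 and C4: C4 is a methylene end, and C5 carries a methyl group and a cyano group. On the product side stands `C[N:2]1[CH2:3][CH2:4][C@:5](C)(C#N)[C@@H:7]1C#N`, one neutral molecule with a five-membered ring of N2, C3, C4, C5 and C7. C7-C5 forms and joins the two carbons that bear cyano groups. C3-C4 forms and joins the two methylene ends. C5-C4 drops to a single bond, the double bond from N2 to C7 is drawn single on this side, and both formal charges are gone. No atom leaves its partner. C5 and C7 are stereocentres as drawn, with a cyano group on each. The comparison is of electronic energies in the gas phase; reaction energies are differences between the separate, relaxed molecules of the two sides; the geometries come from B3LYP-D3(BJ)/def2-SVP and stay the same at both levels. From M06-2X/def2-TZVP to ωB97M-V/def2-TZVP this step's reaction energy goes from -55.4 kcal/mol to -59.9 kcal/mol; the shift is -4.5 kcal/mol. In this class, with 449 steps counted, the same change of level shifts the reaction energy by -4.5 kcal/mol in the median, by -5.3 kcal/mol to -3.6 kcal/mol in eight of ten; among those counted, this step lies inside that span. For a further step of this class, take 4.5 kcal/mol off the value at M06-2X/def2-TZVP, and the result estimates its reaction energy at ωB97M-V/def2-TZVP, with a margin of 0.9 kcal/mol (how far the span above reaches from its median); that margin is on the change of level alone. On this step -55.4 kcal/mol less 4.5 kcal/mol gives -59.9 kcal/mol, which is the value computed at ωB97M-V/def2-TZVP to the tenth.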